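The isopropyl member is drawn as `CC(C)/[C:3](C)=[S+:9]/[O-:8].COC(=O)[CH:6]=[CH2:4]>>COC(=O)[C@@H:6]1[O:8][S:9][C@@:3](C)(C(C)C)[CH2:4]1`, and the cyanomethyl member as `C/[C:3](CC#N)=[S+:9]\[O-:8].COC(=O)[CH:6]=[CH2:4]>>COC(=O)[C@H:6]1[O:8][S:9][C@:3](C)(CC#N)[CH2:4]1`. One class holds both reactions shown: taken from left to right as drawn, either one is a 1,3-dipolar cycloaddition of a sulfine (a thiocarbonyl oxide) to an alkene.

Both reactions start from the same alkene, whose methylene end is C4 and whose other carbon, C6, carries the methoxycarbonyl group. Beside it on the left-hand side stands a sulfine: C3 is double-bonded to S9, S9 bears the positive charge and carries O8, and O8 bears the negative charge. C3 also carries a methyl group. On the right-hand side of each reaction stands one neutral molecule, a five-membered ring that runs C3, C4, C6, O8, S9 and back to C3. The right-hand side has two bonds that the left-hand side lacks: C3-C4 and O8-C6 are new. C3-S9 drops to a single bond, C4-C6 drops to a single bond, and the two formal charges are gone. The one change from member to member is the second carbon group on C3. In the isopropyl member it is an isopropyl group, joined to C3 through its branching carbon; in the cyanomethyl member it is a cyanomethyl group, joined through its methylene carbon, with the cyano group on that methylene carbon. This group sits on C3 on both sides, directly on an atom whose bonds change.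

The four reaction energies are electronic energies, computed at B3LYP-D3(BJ)/def2-SVP; lower means more negative or less positive, and a lower member is named only where the two differ by more than 1.0 kcal/mol; the four numbers rest on the structures optimised in the gas phase; for both members the reaction energy is taken between the separate, relaxed molecules of the two sides, right-hand side less left-hand side. The isopropyl member has a reaction energy of -34.7 kcal/mol in the gas phase, the cyanomethyl member one of -36.9 kcal/mol; the two differ by 2.2 kcal/mol, with the cyanomethyl member the lower. Taken in a conductor-like polarizable continuum model of acetonitrile, the reaction energy is -30.9 kcal/mol in the isopropyl member's case and -34.6 kcal/mol in the cyanomethyl member's: a difference of 3.7 kcal/mol, and the cyanomethyl member lies lower. On paper, the cyanomethyl member's reaction forwards and the isopropyl member's backwards add up to an exchange, whose energy is the cyanomethyl member's reaction energy less the isopropyl member's. From the gas phase to the conductor-like model of acetonitrile, +3.8 kcal/mol is the shift of the isopropyl member's reaction energy and +2.3 kcal/mol that of the cyanomethyl member's; with its sign, the difference is -2.2 kcal/mol before and -3.7 kcal/mol after the change, 1.5 kcal/mol apart. For this class the count runs over 480 pairs, which draw on 376 reactions: a pair's difference changes by a median of 0.6 kcal/mol, against 3.4 kcal/mol for a reaction energy alone, both as sizes; in eight pairs out of ten the change is 1.1 kcal/mol or less; a lower member can be named in the gas phase in 374 pairs: in the conductor-like model of acetonitrile the same member is lower in 338, the other in none, and the call is too close in 36; this pair was itself counted. In the case of one more pair from this class, take the difference in the conductor-like model of acetonitrile to be its value in the gas phase: within 1.1 kcal/mol of that value eight times out of ten; of the 374 ranked pairs the ranking survives in 338; for a single reaction energy the median shift is 3.4 kcal/mol, two times the difference's 0.6 kcal/mol or more; the counts compare one setting with the other and give no verdict on the continuum model. For this pair the rule is off by 1.5 kcal/mol, a miss outside the 1.1 kcal/mol that covers eight pairs in ten; in the gas phase as in the conductor-like model of acetonitrile, the lower reaction energy belongs to the cyanomethyl member.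

How often such an estimate holds was counted on some computed cases of the class; for further cases it may hold less often.

A basis as small as def2-SVP describes oxidised sulfur poorly. For steps of this kind the more reliable ωB97M-V/def2-TZVP puts the gas-phase reaction energy about 8 kcal/mol higher than B3LYP-D3(BJ)/def2-SVP does.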